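Start with what is drawn, before anything else is claimed. In `CC[C:7]#[N+:1][CH2-:2]`, C7 carries an ethyl group and is bonded to N1, and N1 is bonded in turn to C2, a methylene end with no further substituent. The formal charges sit on N1, plus, and on C2, minus. In `C[C:8]#[C:9]c1ccccc1Cl`, the triple bond joins C8, which carries a methyl group, to C9, which carries the chlorophenyl ring. The two ends of the one molecule therefore meet two carbons with different groups, and the drawing allows two pairings.

One pairing is path 2: `CC[C:7]#[N+:1][CH2-:2].C[C:8]#[C:9]c1ccccc1Cl>>CC[C:7]1=[N:1][CH2:2][C:8](C)=[C:9]1c1ccccc1Cl`. There C7-C9 forms and C2-C8 forms, and the product `CCC1=NCC(C)=C1c1ccccc1Cl` has the ethyl group and the chlorophenyl ring on neighbouring ring carbons. The other pairing is path 1: `CC[C:7]#[N+:1][CH2-:2].C[C:8]#[C:9]c1ccccc1Cl>>CC[C:7]1=[N:1][CH2:2][C:9](c2ccccc2Cl)=[C:8]1C`. There C7-C8 forms and C2-C9 forms, and the product `CCC1=NCC(c2ccccc2Cl)=C1C` has the ethyl group and the methyl group on neighbouring ring carbons. Each product holds a five-membered ring.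

The drawing names the bonds and stops there. What has to be known? How far has each new bond come at its transition state? How high is each barrier from the shared starting molecules? Do the two transition states differ in charge?

One convention is needed before any bond is followed: by bond order is meant the Wiberg bond order in the IAO basis, by charge the IAO charge, at B3LYP-D3(BJ)/def2-SVP. Take path 2 and ask how far each new bond has come: C7-C9 has made 15% of its change in bond order at the transition state of path 2, and C2-C8 has made 21% of its change in bond order. The same question goes to path 1, with its other pair of bonds: C7-C8 has made 22% of its change in bond order at the transition state of path 1, and C2-C9 has made 15% of its change in bond order. Do these structures then stand near the starting molecules or near the products? The transition state is early in both paths.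

The next thing to pin down is the height of these two saddle points, and a height needs a convention: unless something else is named, barriers are counted from the separated molecules and given in electronic energy, in the gas phase, at ωB97M-V/def2-TZVP//B3LYP-D3(BJ)/def2-SVP. With that agreed, the barrier in electronic energy above the separated molecules at ωB97M-V/def2-TZVP//B3LYP-D3(BJ)/def2-SVP in the gas phase on path 2, 7.1 kcal/mol, and that on path 1, 7.8 kcal/mol, are about the same. Does the difference carry any weight? Stated as a gap, the barrier in electronic energy above the separated molecules at ωB97M-V/def2-TZVP//B3LYP-D3(BJ)/def2-SVP in the gas phase of path 1 and that of path 2 lie 0.7 kcal/mol apart, which counts as about the same. Can one path be named over the other? Path 2 and path 1 lie too close to name a winner.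

The charges at the two saddle points are the next thing to inspect, atom by atom. At C7, the carbon with the ethyl group, the charge on C7 at the transition state of path 2, 0.08 e, is more positive than that at the transition state of path 1, 0.05 e. At C2, the methylene end, the charge on C2 at the transition state of path 1, -0.23 e, is more positive than that at the transition state of path 2, -0.27 e. The carbons of the former triple bond need the same check. Path 2 shows a charge of -0.09 e on C9 at the transition state of path 2 and a charge of -0.05 e on C8. Path 1 shows a charge of -0.11 e on C9 at the transition state of path 1 and a charge of -0.03 e on C8.

What of the two products? The reaction energy in electronic energy between the separate, relaxed molecules of the two sides at ωB97M-V/def2-TZVP//B3LYP-D3(BJ)/def2-SVP in the gas phase on path 1, -94.8 kcal/mol, is higher than that on path 2, -95.9 kcal/mol. One doubt remains: how far does the gap in the barriers hang on the method? The barrier in electronic energy above the separated molecules at B3LYP-D3(BJ)/def2-SVP in the gas phase on path 2, 3.7 kcal/mol, and that on path 1, 4.1 kcal/mol, are about the same.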